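`n1cn(-c2ccc(-c3nn[c:4]([O-:6])c(c3)C)cc2)cc1.C[CH2:7][Br:5]`

How far do O6 and Br5 stand from C7 at the transition state of the step `n1cn(-c2ccc(-c3nn[c:4]([O-:6])c(c3)C)cc2)cc1.C[CH2:7][Br:5]>>c1cc(-n2ccnc2)ccc1-c1nn[c:4]([O:6][CH2:7]C)c(C)c1.[Br-:5]`?

In kind, the step is an SN2 attack on an alkyl halide by an aryloxide.

The substrate is built on a six-membered ring with two adjacent nitrogen atoms. C4, a ring carbon bonded to one of these nitrogens, bears O6, and O6 carries the formal negative charge. The ring carbon on the other side of C4 bears a methyl group. A further ring carbon, bonded to the second nitrogen, bears a benzene ring, and that benzene ring carries an imidazole ring, attached through nitrogen, at the opposite position. In the bromoethane, C7 bears two hydrogens, a methyl group and Br5. O6-C7 forms and C7-Br5 breaks in the same step, and Br5 appears among the products as bromide.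

What are the reference lengths for these two bonds? The bromoethane has C7-Br5 of length 1.98 Å at the path's start, and the new bond in the ether product has an O6-C7 distance of 1.46 Å at the path's product end. Between these two pictures, the saddle point shows O6-C7 of length 2.04 Å and C7-Br5 at 2.48 Å in the transition structure.

How far has each bond changed at the saddle point? Here, Wiberg bond orders and charges are those of GFN2-xTB. The optimised structure carries O6-C7 with a bond order of 0.31 in the transition structure and C7-Br5 with a bond order of 0.51. What of C4-O6, drawn as a single bond on both sides? The computed structure gives C4-O6 with a bond order of 1.40.

Which partner gives up charge, and which takes it up? In the calculation, the substrate has given up charge at the saddle point, and the bromoethane has taken up charge at the transition state.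

How high is the climb to this saddle point? Here, the scale is gas-phase electronic energy, from the partners' complex, if nothing else is said. The origin of the geometries and energies is a neural network potential named OrbMol v2. For the step as drawn, the calculation shows a barrier of 16.1 kcal/mol. The barrier comes from one starting conformer. The potential was trained to match ωB97M-V/def2-TZVPD.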